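The bonds that have to be made and broken can be read from the labelled reaction `C[CH2:7][OH:9].C[C:1](Cc1ccco1)=[O:2]>>C[CH:7]=[O:9].C[C@@H:1](Cc1ccco1)[OH:2]`. The step drawn here, read from left to right, is an uncatalysed transfer of two hydrogens from an alcohol to a carbonyl group. The alcohol `C[CH2:7][OH:9]` is ethanol: C7 bears a methyl group, one unnamed hydrogen, H7 and O9, and O9 bears H9. The ketone `C[C:1](=[O:2])Cc1ccco1` has its carbonyl carbon C1 double-bonded to O2. C1 also bears a methyl group and a methylene group, and the methylene group links C1 to the ring carbon next to the oxygen of a furan, a five-membered ring. H7 passes from C7 to C1: H7-C7 breaks and H7-C1 forms. H9 passes from O9 to O2: O9-H9 breaks and H9-O2 forms. C7-O9 rises to a double bond, and C1-O2 drops to a single bond. Ethanol becomes acetaldehyde, `C[CH:7]=[O:9]`, in which C7 bears the methyl group, one hydrogen and O9. The ketone becomes the alcohol `C[C@H:1]([OH:2])Cc1ccco1`, in which C1 bears the former H7, O2 with the former H9, the methyl group and the methylene group. C1 is a stereocentre, and this product is drawn as a single enantiomer. The level is B3LYP-D3(BJ)/def2-SVP throughout, and the kind of energy is electronic; each barrier stands above the separated molecules; a solvent model enters by single points alone, on the geometries optimised in the gas phase. From the gas phase to a conductor-like polarizable continuum model of toluene this step's barrier goes from 19.8 kcal/mol to 21.3 kcal/mol: a change of +1.5 kcal/mol. Taking the 249 counted steps of the class together, eight of ten shifts lie from +1.0 kcal/mol to +1.7 kcal/mol, around a median of +1.4 kcal/mol; this step is one of the counted; it lies within that span. When a further step of the class is taken up, add 1.4 kcal/mol to the value in the gas phase, and the result estimates that step's barrier in the conductor-like model of toluene, the margin being 0.4 kcal/mol (so far does the span reach from its median); the margin tells how well the one medium's barrier can stand in for the other's, nothing on the continuum model's accuracy. On the present step 19.8 kcal/mol plus 1.4 kcal/mol comes out at 21.2 kcal/mol; in the conductor-like model of toluene the calculation finds 21.3 kcal/mol, and that leaves 0.1 kcal/mol, inside the margin; with nothing added the gap would be 1.5 kcal/mol. With the geometries unchanged, a better level, ωB97M-V/def2-TZVP, gives this step a gas-phase barrier of 28.8 kcal/mol.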